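Student: When one saddle point can be quoted as several numbers, which barrier do I give for this step, and how high is it?

Tutor: Begin with the groups around the reacting atoms in the drawing, `Cl[C:1]1=[CH:5][C@H:4](c2ccccc2)[N:2]=[N:3][CH2:7]1>>Cl[C:1](/[CH:5]=[CH:4]\c1ccccc1)=[CH2:7].[N:2]#[N:3]`. C1 carries the chlorine and is doubly bonded to C5. C4 carries the phenyl group and a hydrogen, and it is bonded to N2. N3 is bonded to C7, a methylene carbon joined to C1. The ring of the reactant has six atoms. Across the arrow, C4-N2 and C7-N3 break, C4-C5 and C1-C7 rise to double bonds, C5-C1 drops to a single bond, and N3-N2 rises to a triple bond. As drawn, from left to right, this step is a retro-Diels-Alder loss of dinitrogen from a 3,6-dihydropyridazine to a diene.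

From the structures one would expect a strong release of energy, because dinitrogen should be an extraordinarily stable product and the diene should be conjugated. The forecaster reasoned that the nitrogen triple bond and two new carbon-carbon pi bonds would more than repay the two broken carbon-nitrogen single bonds. The forecaster expected the phenyl group on C4 to lower the barrier by stabilising developing radical or allylic character there. The chlorine on C1 should give mild help, while the methylene end at C7 would get none.

Now we need a convention. Energies are given in electronic energy at ωB97M-V/def2-TZVP//B3LYP-D3(BJ)/def2-SVP in the gas phase, unless something else is named, and a barrier is counted from the reactant at its lowest located minimum. The calculation gives a 13.7 kcal/mol barrier in electronic energy above the reactant at its lowest located minimum at ωB97M-V/def2-TZVP//B3LYP-D3(BJ)/def2-SVP in the gas phase. The blind forecast of 29.0 kcal/mol for the barrier in electronic energy above the reactant at its lowest located minimum at ωB97M-V/def2-TZVP//B3LYP-D3(BJ)/def2-SVP in the gas phase was 15.3 kcal/mol too high.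

That is one number for this saddle point, so let us walk from the bare electronic energy through the other kinds. Adding the zero-point energy brings us to an 11.8 kcal/mol barrier in electronic energy with zero-point energy above the reactant at its lowest located minimum at ωB97M-V/def2-TZVP//B3LYP-D3(BJ)/def2-SVP in the gas phase. Enthalpy comes next, with an 11.9 kcal/mol barrier in enthalpy above the reactant at its lowest located minimum at ωB97M-V/def2-TZVP//B3LYP-D3(BJ)/def2-SVP in the gas phase.

The free energy of activation is the difference in Gibbs free energy between the saddle point and the reactant minimum, the quantity that enters a rate expression. Here we have a 12.1 kcal/mol barrier in free energy (harmonic, 1 atm) above the reactant at its lowest located minimum at ωB97M-V/def2-TZVP//B3LYP-D3(BJ)/def2-SVP in the gas phase. A separate treatment of the low modes, with the standard state changed as well, yields an 11.8 kcal/mol barrier in free energy (low modes after Grimme, 1 M) above the reactant at its lowest located minimum at ωB97M-V/def2-TZVP//B3LYP-D3(BJ)/def2-SVP in the gas phase.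

Now keep the geometries and change only the level. The barrier in electronic energy above the reactant at its lowest located minimum in the gas phase, always with the saddle point and the minima on both sides as optimised at B3LYP-D3(BJ)/def2-SVP, comes to 9.5 kcal/mol at B3LYP-D3(BJ)/def2-SVP, 8.5 kcal/mol at B3LYP-D3(BJ)/6-31G(d), 12.1 kcal/mol at M06-2X/6-311+G(d,p) and 13.7 kcal/mol at ωB97M-V/def2-TZVP. One of these can also be put as a shift from the level of the geometry. In electronic energy in the gas phase, the change from B3LYP-D3(BJ)/def2-SVP to M06-2X/6-311+G(d,p)//B3LYP-D3(BJ)/def2-SVP raises the barrier, counted from the reactant at its lowest located minimum, by 2.6 kcal/mol.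

Solvent models come last. Going from the gas phase to the SMD (solvation model based on density) continuum model of toluene at B3LYP-D3(BJ)/def2-SVP, in electronic energy, raises the barrier, counted from the reactant at its lowest located minimum, by 1.4 kcal/mol. Going from the gas phase to the SMD (solvation model based on density) continuum model of acetonitrile at B3LYP-D3(BJ)/def2-SVP, in electronic energy, raises the barrier, counted from the reactant at its lowest located minimum, by 2.7 kcal/mol.

That leaves where the step leads. The path closes with a reaction energy in electronic energy between the minima at the two ends of the path at ωB97M-V/def2-TZVP//B3LYP-D3(BJ)/def2-SVP in the gas phase that comes to -37.7 kcal/mol. The blind forecast of -45.0 kcal/mol for the reaction energy in electronic energy between the separate, relaxed molecules of the two sides at ωB97M-V/def2-TZVP//B3LYP-D3(BJ)/def2-SVP in the gas phase was 8.8 kcal/mol too low.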